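At what point of its path between reactant and products does the saddle point of this step lie, and how does that place compare with the other steps of its class?

At the reactant end of the path, before any bond has started to change, there is one molecule, `CSC(=S)O[C@H](Cc1ccccc1)C(C)=O`. The whole step, with its reacting atoms labelled, is `CS[C:1](=[S:7])[O:2][C@@H:6](C(C)=O)[CH2:3]c1ccccc1>>CS[C:1]([SH:7])=[O:2].CC(=O)/[CH:6]=[CH:3]/c1ccccc1`. As drawn, from left to right, this step is a Chugaev elimination.

In the reactant, C1 is the central carbon of a dithiocarbonate group. It carries three heteroatoms: S7, a thione sulfur joined by a double bond; O2, joined by a single bond; and the sulfur of a methylthio group, which stays outside the list of changing bonds. O2 links this group to C6, a stereocentre that carries one hydrogen and an acetyl group, whose carbonyl carbon is bonded directly to C6. Next to C6 stands C3, a methylene carbon that bears a phenyl group, and H3 is one of its two hydrogens. So the carbon that gives up the oxygen bears the acetyl group, and the carbon that gives up the hydrogen bears the phenyl group.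

The H3-S7 bond forms: the thione sulfur takes up H3 from C3. H3-C3 breaks, and C6-O2 breaks. That makes one bond formed and two broken. Three other bonds change their order: C3-C6 rises to a double bond, O2-C1 rises to a double bond, and C1-S7 drops to a single bond.

Two molecules stand at the product end. In `CS[C:1](=[O:2])[SH:7]`, C1 has O2 as its carbonyl oxygen, S7 is a thiol sulfur bearing the former H3, and the methylthio group is unchanged. The other product is the enone `CC(=O)/[CH:6]=[CH:3]/c1ccccc1`, with C3 and C6 joined by a double bond, the acetyl group on C6 and the phenyl group on C3, trans as drawn. The hydrogen that stays on C3 and the hydrogen on C6 become the two vinylic hydrogens of the enone. At the saddle point the reacting atoms H3, C3, C6, O2, C1 and S7 form a ring of six atoms, and the carbonyl of the acetyl group is s-cis to the forming C3-C6 double bond.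

A bond's progress is the share made of its change in Wiberg bond order from end to end of the path; the energies, electronic, in the gas phase, at B3LYP-D3(BJ)/def2-SVP, count from the minimum at the reactant end of the path. This step's barrier is 33.1 kcal/mol and its reaction energy -4.3 kcal/mol. The saddle point has H3-S7 at 1.86 Å (bond order 0.27), H3-C3 at 1.21 Å (bond order 0.62) and C6-O2 at 2.01 Å (bond order 0.36). There the three forming and breaking bonds have come 40% of their way on the mean; in its class, 61 steps computed alike, the median is 45% and eight of ten lie between 40% and 51%: this step lies at the lower edge of that span, within a point of its end. Up to a reaction energy of +3.3 kcal/mol, their median, these steps make up the half with the lower reaction energies, with saddle points at a median of 42%; the other half at 48%: in this class the bonds have come less far at the saddle points of the steps with the lower reaction energies; this step is of the half with the lower reaction energies. Three classes, computed alike and ordered by their median reaction energies, each with that median and, behind it, the median of how far the bonds have come at its saddle points: 39 steps of the kind a gas-phase shift of a hydrogen from oxygen to silicon within the Lewis adduct of a silylene with a single water or alcohol molecule, the second half of the insertion into the O-H bond: -55.9 kcal/mol, 60%; 91 steps of the kind a [4+2] cycloaddition of an alpha-oxoketene with a carbonyl compound to a 1,3-dioxin-4-one: -23.1 kcal/mol, 24%; this step's own class, 61 steps: +3.3 kcal/mol, 45%. In this step's class the bonds have come within 6 points of the class's median in eight of ten or more of the steps: so much to allow for on a next step of the class; less far the lower that next step's reaction energy. With the geometries unchanged, a better level, ωB97M-V/def2-TZVP, gives this step a barrier of 40.5 kcal/mol.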